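As drawn in `Cc1ccc([C@@H:4]([CH2:1][CH:2]=[CH2:6])[CH:5]=[CH2:8])cc1>>Cc1ccc(/[CH:4]=[CH:5]\[CH2:8][CH2:6][CH:2]=[CH2:1])cc1`, a para-tolyl group sits on C4. C4 also carries the vinyl group of C5 and C8 and the allyl chain of C1, C2 and C6.

As drawn, from left to right, this step is a Cope rearrangement.

C1-C4 breaks and C6-C8 forms. C2-C1 rises to a double bond, and C4-C5 rises to a double bond. C6-C2 drops to a single bond, and C5-C8 drops to a single bond. At the transition state the reacting atoms C1, C2, C6, C8, C5 and C4 form a ring of six atoms in a boat shape.

The forecaster reasoned from the chair barrier of the parent diene. It expected the boat to carry a penalty from repulsion between the central carbons C2 and C5. It reasoned that radical character would build on C4 during the cleavage of C1-C4. It expected the aryl ring there to delocalize that character and lower the barrier. The forecaster judged that the product alkene would gain from substitution and from conjugation with the ring. It thought that the cis arrangement of the aryl ring and C8 would cost some conjugation and add a contact. It expected the step to run downhill on balance.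

From here on, unless the sentence names something else, read every energy as electronic energy at ωB97M-V/def2-TZVP on geometries from B3LYP-D3(BJ)/def2-SVP in the gas phase and every barrier as measured from the reactant at its lowest located minimum. The calculation gives a barrier of 47.5 kcal/mol above the reactant at its lowest located minimum, in electronic energy at ωB97M-V/def2-TZVP//B3LYP-D3(BJ)/def2-SVP in the gas phase. The blind forecast of 40.0 kcal/mol for the barrier in electronic energy above the reactant at its lowest located minimum at ωB97M-V/def2-TZVP//B3LYP-D3(BJ)/def2-SVP in the gas phase turned out 7.5 kcal/mol too low.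

Zero-point energy comes next, with a barrier of 46.4 kcal/mol above the reactant at its lowest located minimum, in electronic energy with zero-point energy at ωB97M-V/def2-TZVP//B3LYP-D3(BJ)/def2-SVP in the gas phase. Enthalpy gives a barrier of 45.8 kcal/mol above the reactant at its lowest located minimum, in enthalpy at ωB97M-V/def2-TZVP//B3LYP-D3(BJ)/def2-SVP in the gas phase. The free energy of activation is the difference in Gibbs energy between the saddle point and the reactant. The harmonic treatment gives a barrier of 48.0 kcal/mol above the reactant at its lowest located minimum, in free energy (harmonic, 1 atm) at ωB97M-V/def2-TZVP//B3LYP-D3(BJ)/def2-SVP in the gas phase. Treating the low modes after Grimme leads to a barrier of 47.3 kcal/mol above the reactant at its lowest located minimum, in free energy (low modes after Grimme, 1 atm) at ωB97M-V/def2-TZVP//B3LYP-D3(BJ)/def2-SVP in the gas phase. With the other standard state, the harmonic treatment gives a barrier of 48.0 kcal/mol above the reactant at its lowest located minimum, in free energy (harmonic, 1 M) at ωB97M-V/def2-TZVP//B3LYP-D3(BJ)/def2-SVP in the gas phase, and the low-mode treatment gives a barrier of 47.3 kcal/mol above the reactant at its lowest located minimum, in free energy (low modes after Grimme, 1 M) at ωB97M-V/def2-TZVP//B3LYP-D3(BJ)/def2-SVP in the gas phase.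

On the same geometries, the barrier in electronic energy above the reactant at its lowest located minimum in the gas phase, always with the saddle point and the minima on both sides as optimised at B3LYP-D3(BJ)/def2-SVP, comes to 37.8 kcal/mol at B3LYP-D3(BJ)/def2-SVP, 44.8 kcal/mol at M06-2X/6-31G(d), 47.2 kcal/mol at ωB97X-D/6-311+G(d,p), 47.1 kcal/mol at ωB97X-D/def2-TZVP and 47.5 kcal/mol at ωB97M-V/def2-TZVP. Set against the geometry's own level, from B3LYP-D3(BJ)/def2-SVP to M06-2X/6-31G(d)//B3LYP-D3(BJ)/def2-SVP the barrier, counted from the reactant at its lowest located minimum, rises by 7.0 kcal/mol; both barriers are in electronic energy in the gas phase. In the same comparison, from B3LYP-D3(BJ)/def2-SVP to ωB97X-D/6-311+G(d,p)//B3LYP-D3(BJ)/def2-SVP the barrier, counted from the reactant at its lowest located minimum, rises by 9.4 kcal/mol; both barriers are in electronic energy in the gas phase. Likewise, from B3LYP-D3(BJ)/def2-SVP to ωB97X-D/def2-TZVP//B3LYP-D3(BJ)/def2-SVP the barrier, counted from the reactant at its lowest located minimum, rises by 9.3 kcal/mol; both barriers are in electronic energy in the gas phase.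

The path ends with a -2.2 kcal/mol reaction energy between the minima at the two ends of the path, in electronic energy at ωB97M-V/def2-TZVP//B3LYP-D3(BJ)/def2-SVP in the gas phase. The geometry's own level gives a -3.9 kcal/mol reaction energy between the minima at the two ends of the path, in electronic energy at B3LYP-D3(BJ)/def2-SVP in the gas phase. The separate species give a -1.9 kcal/mol reaction energy between the reactant and the product, each at its lowest located minimum, in electronic energy at ωB97M-V/def2-TZVP//B3LYP-D3(BJ)/def2-SVP in the gas phase. The blind forecast of -5.0 kcal/mol for the reaction energy in electronic energy between the reactant and the product, each at its lowest located minimum at ωB97M-V/def2-TZVP//B3LYP-D3(BJ)/def2-SVP in the gas phase turned out 3.1 kcal/mol too low.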